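Two azides meet the same partner, `C=COC(C)=O`, and differ in one group. The first reaction is `Fc1c(F)c(F)c([N:2]=[N+:7]=[N-:4])c(F)c1F.CC(=O)O[CH:1]=[CH2:3]>>CC(=O)O[C@@H:1]1[N:4]=[N:7][N:2](c2c(F)c(F)c(F)c(F)c2F)[CH2:3]1`, and its azide carries a pentafluorophenyl group on N2. The second azide, `C[N:2]=[N+:7]=[N-:4]`, carries a methyl group on that very atom. The labels place the other reacting atoms: N7 is the central nitrogen, N4 the terminal nitrogen, C1 the alkene carbon bearing the acetate oxygen, and C3 the methylene end. Two bonds form, N2-C3 and N4-C1, and the product holds a ring of five atoms: C1, N4, N7, N2 and C3. C3-C1 drops to a single bond, and N2-N7 drops to a single bond as well. The group that varies stands directly on N2, an atom of a forming bond, with the fluorine atoms of the pentafluorophenyl member attached to the ring carbons beyond it. The acetate group on C1 is common to both reactions.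

Three questions are open. What does exchanging methyl for pentafluorophenyl do to the barrier? How far has each new bond come at the transition state of each member? Where does each reaction end?

Unless something else is named, barriers are counted from the separated molecules and given in electronic energy, in the gas phase, at ωB97M-V/def2-TZVP//B3LYP-D3(BJ)/def2-SVP. From the methyl member to the pentafluorophenyl member the barrier in electronic energy above the separated molecules at ωB97M-V/def2-TZVP//B3LYP-D3(BJ)/def2-SVP in the gas phase goes down by 2.0 kcal/mol, from 20.7 kcal/mol to 18.7 kcal/mol.

The bonds at the transition state come next. The bond orders are of Wiberg's kind, in the IAO basis, at B3LYP-D3(BJ)/def2-SVP. The group stands on N2. The bond to ask about is N2-C3, and then N4-C1 at the other end of the azide. How do these two bonds compare in the methyl member? N2-C3 and N4-C1 are about equally far along at the transition state of the methyl member. What does the pentafluorophenyl group on N2 do to this progress? Setting the two members side by side, the two members are about the same in the mean share of their change in bond order that the two forming bonds have made, the share of its change in bond order that N2-C3 has made, the share of its change in bond order that N4-C1 has made and the synchronicity, all at the transition state. Where on the path do the two transition states stand? The transition state is early in both members.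

Where does the step end, once the ring has closed? The reaction energy in electronic energy between the separate, relaxed molecules of the two sides at ωB97M-V/def2-TZVP//B3LYP-D3(BJ)/def2-SVP in the gas phase for the methyl member, -31.4 kcal/mol, is lower than that for the pentafluorophenyl member, -30.3 kcal/mol.

How far does the effect on the barrier hang on the level of theory? The barrier in electronic energy above the separated molecules at B3LYP-D3(BJ)/def2-SVP in the gas phase for the methyl member, 14.7 kcal/mol, is higher than that for the pentafluorophenyl member, 12.7 kcal/mol.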